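How high is the barrier when a chlorophenyl ring has to swing past the ring it is joined to? I want to work through the drawings one at a time before I read off any energy. The source of coordinates and energies is OrbMol v2, a neural network potential. All the bonds stay in place here, and start and end are drawn alike, which leaves only the turning to follow. The step, each time, is a biaryl-type turn through the plane. My routine for each drawing stays the same: find the axis, name what flanks it on both rings, then see which atom passes which.

Molecule A comes first: `COc1ccc(C(=O)/C=[CH:6]/[c:5]2cn(-c3ccccc3)[n:2][c:3]2-[c:8]2[c:1](Cl)ccc[cH:7]2)c(OC)c1`. The axis C3-C8 joins a pyrazole to a chlorobenzene ring. The pyrazole has a phenyl group on one nitrogen, and a chain runs out from the ring through a ketone to a dimethoxyphenyl ring. Around C3-C8 of molecule A, C1 bears a chlorine, C7 bears a hydrogen, C5 bears an alkene or imine carbon and N2 is bare. At the transition state C5 of molecule A faces C7 and N2 faces C1. The twist of one ring against the other of molecule A goes from about 60° before the turn to 9° at the saddle point and to about 70° after the turn. At the transition state, where C5 of molecule A meets C7, H6···H7 is down to 1.94 Å.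

Molecule B is next: `Cc1c2[c:16]([n:12](-[c:15]3[cH:9]ccc[c:13]3Cl)[n:11]1)[CH2:10]C(C)(C)CC2=O`. Here the axis N12-C15 starts at a ring nitrogen, again in a pyrazole, and ends on a chlorobenzene ring. Next to the axis of molecule B, C16 belongs to a fused ring, N11 is bare, C13 bears a chlorine and C9 bears a hydrogen. That fused ring is a cyclohexanone with two methyl groups on one carbon, and one further methyl group sits on the pyrazole. In the flat form of molecule B C16 lines up with C9, and N11 with C13. At the saddle point the angle between the two ring planes of molecule B comes to 7°; it is about 70° before the turn and about 65° after the turn. Where C16 of molecule B passes C9, H10···H9 closes to 1.82 Å in the transition structure.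

Molecule C closes the set: `O=[N+]([O-])c1ccc(/C=[CH:20]/[c:19]2nc3ccsc3[c:21](=O)[n:23]2-[c:17]2[cH:18]ccc[c:24]2Cl)o1`. The axis N23-C17 ties the nitrogen of a pyrimidinone, with a thiophene fused on, to the chlorobenzene ring. Around N23-C17 of molecule C, C19 bears an alkene or imine carbon, C21 bears a carbonyl oxygen, C24 bears a chlorine and C18 bears a hydrogen. Past C20 the alkene runs on to a nitrofuran ring. In the flat form of molecule C C19 lines up with C18, and C21 with C24. The twist of one ring against the other of molecule C reads 7° at the saddle point, against about 70° before the turn and about 75° after the turn. At the transition state, where C19 of molecule C meets C18, C20···H18 is down to 2.35 Å.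

That finishes the geometry part of my notes. The potential imitates ωB97M-V with def2-TZVPD. How do the barriers rank across the set? The scale is gas-phase electronic energy, from the starting form. The computation yields a climb of 6.1 kcal/mol to the saddle point for molecule A and a 12.8 kcal/mol barrier for molecule B. On the same scale I write down a barrier of 29.6 kcal/mol for molecule C. One starting conformer of each molecule was followed. Then I compare the two ends of each turn. The end minus the start of molecule A is 0.5 kcal/mol, too little to call one the lower. The end minus the start of molecule B comes to 0.1 kcal/mol, and the two count as level. The end minus the start of molecule C is 0.2 kcal/mol, too little to call one the lower.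

The barriers rise in the order molecule A, molecule B, molecule C. Every drawing holds a chlorobenzene ring on one end of its axis, but the axis is carbon to carbon in molecule A and nitrogen to carbon in the other pair, and the partner ring goes from pyrazole to pyrimidinone. These molecules differ in more than the groups beside the axis. I keep that in the margin beside the ranking. Each molecule has a single computed saddle point here, and others may exist.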